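Look at the drawing with me: `C[O:4][C:5]Cl.COC[SiH:2](C)C>>COC[Si:2](C)(C)[C@@H:5](Cl)[O:4]C`. What sits on the reacting atoms? On the left of the arrow, C5 carries a chlorine and the methoxy oxygen O4, and those two are all it has. Si2 carries two methyl groups, a methoxymethyl group and H2. On the right, C5 holds four substituents: the chlorine, O4, Si2 and the former H2.

The step drawn here, read from left to right, is an insertion of a singlet carbene into the Si-H bond of a hydrosilane. Partner A is `C[O:4][C:5]Cl`, which bears O4 and C5, and partner B is `COC[SiH:2](C)C`, which bears Si2 and H2. Which bonds have to change? C5-Si2 forms, C5-H2 forms, and Si2-H2 breaks. Now the open questions. Do the two new bonds to C5 grow at one pace? Which partner gives electrons to the other? And what does the step cost?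

Let us go to the saddle point, where the calculation finds a single imaginary frequency of 321i cm-1. What do the three bonds look like there? The optimised structure has lengths of 2.17 Å for C5-Si2 and 1.74 Å for C5-H2 and 1.57 Å for Si2-H2 at the transition state. For scale, you have an Si2-H2 distance of 1.49 Å at the reactant end of the path, and on the other side a C5-Si2 distance of 1.91 Å at the product end of the path and a C5-H2 distance of 1.10 Å.

How far has each bond come? You need one definition for that: by bond order is meant the Wiberg bond order in the IAO basis, by charge the IAO charge, at B3LYP-D3(BJ)/def2-SVP. C5-Si2 has covered 52% of the way to its product bond order at the transition state, C5-H2 has covered 35% of the way to its product bond order, and Si2-H2 has covered 38% of the way to its product bond order. Compare the two bonds to C5 directly: at the transition state, C5-H2 is less advanced than C5-Si2, and the bond order of C5-H2 at the transition state, 0.32, is smaller than that of C5-Si2, 0.43. Where does that put the saddle point between the two ends? On average the three forming and breaking bonds stand at 42% of their change in bond order at the transition state, and this is a central transition state. How many stages does the path have? The path has a single stage.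

Which partner gives electrons? Partner B has given up 0.12 e of charge at the transition state, and partner A has taken up 0.12 e of charge at the transition state. What do the frontier orbitals say? The gap from the HOMO of partner B to the LUMO of partner A at B3LYP-D3(BJ)/def2-SVP, 5.4 eV, is smaller than the gap from the HOMO of partner A to the LUMO of partner B at B3LYP-D3(BJ)/def2-SVP, 8.0 eV.

Now the cost. What follows is electronic energy at PBE0-D3(BJ)/def2-SVP on geometries from B3LYP-D3(BJ)/def2-SVP in the gas phase, with each barrier counted from the complex of the two partners, wherever nothing else is named. How high is the climb? The calculation gives a barrier that comes to 10.9 kcal/mol above the complex of the two partners, in electronic energy at PBE0-D3(BJ)/def2-SVP//B3LYP-D3(BJ)/def2-SVP in the gas phase. What does it take to bend each partner into shape? The electronic distortion energy of partner A at B3LYP-D3(BJ)/def2-SVP in the gas phase, 4.5 kcal/mol, is smaller than that of partner B, 10.2 kcal/mol. The interaction between the bent partners enters as well: the 4.5 kcal/mol of electronic energy to distort partner A, the 10.2 kcal/mol of electronic energy to distort partner B and the electronic interaction energy of -8.2 kcal/mol between them add up to the barrier of 6.5 kcal/mol in electronic energy above the separated molecules at B3LYP-D3(BJ)/def2-SVP in the gas phase. And where does the step end? It ends with a reaction energy of -63.5 kcal/mol between the minima at the two ends of the path, in electronic energy at PBE0-D3(BJ)/def2-SVP//B3LYP-D3(BJ)/def2-SVP in the gas phase.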